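The question: for the step `O=[N+]([O-])c1ccc([C:2]#[N+:6][CH2-:3])cc1.c1coc([C:5]#[CH:1])c1>>O=[N+]([O-])c1ccc([C:2]2=[N:6][CH2:3][C:5](c3ccco3)=[CH:1]2)cc1`, which bonds change between which labelled atoms, how far apart do two levels of calculation place its barrier, and what allowance belongs on a next step of its class?

In the nitrile ylide, C2 carries a benzene ring with a nitro group para to it. C2 is triple-bonded to N6, which bears a formal positive charge, and N6 is joined to C3, a methylene end with a formal negative charge. In the alkyne, C5 carries a furan ring through the ring carbon next to the oxygen, and C1 carries one hydrogen. As drawn, from left to right, this step is a 1,3-dipolar cycloaddition of a nitrile ylide to an alkyne.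

The two ends of the ylide are C2 and C3, and the two carbons of the alkyne triple bond are C1 and C5. Two bonds form: C2-C1 joins the carbon carrying the nitro-substituted ring to the alkyne carbon carrying hydrogen, and C3-C5 joins the methylene end to the alkyne carbon carrying the furan ring. At the saddle point the reacting atoms C1, C2, C3, C5 and N6 form a ring of five atoms.

The product holds a new ring of four carbons and one nitrogen. In it C2-N6, triple as drawn in the ylide, is a double bond, and C1-C5, triple as drawn in the alkyne, is a double bond as well; C3-N6 is drawn single on both sides. C2 keeps the nitro-substituted ring, C5 keeps the furan ring, C1 keeps its hydrogen, C3 keeps its two hydrogens, and N6 bears no hydrogen. Both formal charges of the ylide are gone.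

The geometries come from B3LYP-D3(BJ)/def2-SVP; the barriers, electronic energies in the gas phase, count from the separated molecules. From M06-2X/def2-TZVP to ωB97M-V/def2-TZVP this step's barrier goes from 6.1 kcal/mol to 5.8 kcal/mol: by -0.3 kcal/mol. Its class, 50 steps computed alike, has a median of -0.3 kcal/mol for that change, with eight of ten from -0.8 kcal/mol to +0.2 kcal/mol: this step lies inside that span. The class's median move, -0.3 kcal/mol, is small: what counts on a next step of this class computed alike is the allowance: the barrier at M06-2X/def2-TZVP with the median added came within 0.5 kcal/mol of the barrier at ωB97M-V/def2-TZVP in eight of ten or more of these steps. On this step itself 6.1 kcal/mol with the median added gives 5.8 kcal/mol, 0.0 kcal/mol from the 5.8 kcal/mol at ωB97M-V/def2-TZVP: within that allowance; without the median added the miss is 0.3 kcal/mol; this step is itself among the 50 steps counted.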